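`CC/[N:4]=[CH:8]/[O:9][c:3]1ccccc1>>CC[N:4]([CH:8]=[O:9])[c:3]1ccccc1`

`Fc1ccccc1/[N:4]=[CH:8]/[O:9][c:3]1ccccc1>>Fc1ccccc1[N:4]([CH:8]=[O:9])[c:3]1ccccc1`

The two reactions shown share their class: either one, taken from left to right as drawn, is a Chapman rearrangement.

Both reactions share one set of reacting atoms: the ring carbon C3 of an unsubstituted phenyl ring, the oxygen O9, the carbon C8, which carries one hydrogen, and the nitrogen N4. On the left-hand side of the ethyl member and of the 2-fluorophenyl member, these atoms are linked in a row: C3 is singly bonded to O9, O9 is singly bonded to C8, and C8 is doubly bonded to N4. On the right-hand side of each, N4 has three single bonds, to C3, to C8 and to its own substituent, and C8 and O9 make up a formyl group. The C3-N4 bond is new on the right-hand side. The C3-O9 bond is gone. C8-N4 drops to a single bond, and O9-C8 rises to a double bond.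

The one group that is changed is the substituent on N4: an ethyl group in the ethyl member, a 2-fluorophenyl group in the 2-fluorophenyl member. On both sides of each reaction, that group is bonded directly to N4, an atom whose bonds change. In the 2-fluorophenyl member, the fluorine stands on the ring carbon next to the one bonded to N4, further off from the atoms whose bonds change.

A reaction energy is, for both members, the difference between the reactant and the product, each at its lowest located minimum, left-hand side subtracted from right-hand side; the same structures, optimised at B3LYP-D3(BJ)/def2-SVP, are used for both kinds of energy, and the harmonic frequencies come from that level; the reaction energies compared come from the single level B3LYP-D3(BJ)/def2-SVP, for the gas phase; lower means further towards the negative; at 1.0 kcal/mol or less apart, two reaction energies are too close to call; in the free energies the temperature is 298.15 K and each molecule is an ideal gas at 1 atm.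

For the reaction energy in electronic energy the calculation returns -21.3 kcal/mol for the ethyl member and -17.3 kcal/mol for the 2-fluorophenyl member; the ethyl member's reaction energy is the lower of the two, by 4.0 kcal/mol.

The ethyl member has a reaction energy of -19.8 kcal/mol in free energy, the 2-fluorophenyl member one of -15.5 kcal/mol: a difference of 4.3 kcal/mol, and the ethyl member lies lower.

Subtracting the ethyl member's reaction energy from the 2-fluorophenyl member's gives the energy of a formal exchange: the 2-fluorophenyl member's reaction forwards, the ethyl member's backwards.

On going from electronic energy to free energy the reaction energy of the ethyl member shifts by +1.5 kcal/mol, the one of the 2-fluorophenyl member by +1.8 kcal/mol; the difference between the two changes by 0.3 kcal/mol, from +4.0 kcal/mol to +4.3 kcal/mol.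

In this class, where 178 pairs of 132 reactions are counted, 0.5 kcal/mol is the median size of a difference's change, 1.0 kcal/mol that of a reaction energy's shift; in eight pairs out of ten the change is 0.9 kcal/mol or less; a lower member is named in electronic energy in 67 pairs; in free energy that member stays lower in 55, gives way in none, and the call is too close in 12; this pair was itself counted.

In the case of one more pair from this class, take the difference as it stands in electronic energy and use that value in free energy: eight pairs out of ten stay within 0.9 kcal/mol; the ranking is kept in 55 of 67 ranked pairs; one reaction energy alone shifts by 1.0 kcal/mol in the median, at least double the 0.5 kcal/mol of a difference; whether the harmonic treatment is right in itself, these counts do not say.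

This pair's own difference changes by 0.3 kcal/mol between the two settings, within the rule's 0.9 kcal/mol; the ethyl member stays the lower member, in electronic energy and in free energy.

How often such an estimate holds was counted on some computed cases of the class; for further cases it may hold less often.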